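`C/[N+:7]([CH2-:8])=[CH:4]/C.COC(=O)OC[C:3]#[CH:5]`

What stays the same in both reactions? The partner `[CH2-]/[N+](C)=C\C` is identical, and it adds across the same kind of terminal triple bond, whose two carbons are labelled C3 and C5. For the methoxycarbonyloxy member the whole change is drawn as `C/[N+:7]([CH2-:8])=[CH:4]/C.COC(=O)OC[C:3]#[CH:5]>>COC(=O)OC[C:3]1=[CH:5][C@H:4](C)[N:7](C)[CH2:8]1`. Reading the partner off that drawing, C4 carries a methyl group and a hydrogen, N7 a methyl group, and C8 two hydrogens. Two bonds form, C4-C5 and C8-C3, C3-C5 drops from a triple to a double bond, and C4-N7 drops to a single bond. The product holds a ring of five atoms. The propyl member has the same labels and the same pair of forming bonds.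

What differs, then? One group, on the methylene attached to C3: `[CH:5]#[C:3]COC(=O)OC` carries methoxycarbonyloxy there, and `[CH:5]#[C:3]CCCC` carries propyl. The varied group stands on a carbon next to C3, an atom that gains a bond. It is attached to none of the reacting atoms.

Two things have to be known. How much does a change at this position do to the barrier? And what does the transition state look like in each member?

The energies need their terms fixed, and here they are: unless the sentence names something else, read every energy as electronic energy at ωB97M-V/def2-TZVP on geometries from B3LYP-D3(BJ)/def2-SVP in the gas phase and every barrier as measured from the separated molecules. Set side by side, going from the methoxycarbonyloxy member to the propyl member raises the barrier in electronic energy above the separated molecules at ωB97M-V/def2-TZVP//B3LYP-D3(BJ)/def2-SVP in the gas phase by 4.8 kcal/mol, from -1.9 kcal/mol to 2.9 kcal/mol.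

A barrier alone says nothing about structure, so the saddle points have to be inspected. For that inspection, charges are IAO charges and bond orders are Wiberg bond orders in the IAO basis, at B3LYP-D3(BJ)/def2-SVP. Where on the path does each saddle point stand? The transition state is early in both members.

The varied group stands beside C3. The bond to ask about is therefore C8-C3, and then its partner C4-C5. Does either of the two run on from the other? For one of the pair the calculation is plain: C8-C3 and C4-C5 are about equally far along at the transition state of the propyl member. How evenly do the forming bonds change in each member? The synchronicity at the transition state of the propyl member, 1.00, is larger than that at the transition state of the methoxycarbonyloxy member, 0.94.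

What of their mean progress, and of the charges on the other reacting carbons? The two members are about the same in the mean share of their change in bond order that the two forming bonds have made, the charge on C4, the charge on C8 and the charge on C3, all at the transition state. One reacting atom remains to be examined: C5, the alkyne carbon that carries the hydrogen. The charge on C5 at the transition state of the methoxycarbonyloxy member, -0.25 e, is more positive than that at the transition state of the propyl member, -0.29 e.

A sceptic also wants to see where the step ends. The reaction energy in electronic energy between the separate, relaxed molecules of the two sides at ωB97M-V/def2-TZVP//B3LYP-D3(BJ)/def2-SVP in the gas phase for the methoxycarbonyloxy member, -88.0 kcal/mol, is lower than that for the propyl member, -84.6 kcal/mol.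

One check remains, on the method behind the geometries. The barrier in electronic energy above the separated molecules at B3LYP-D3(BJ)/def2-SVP in the gas phase for the propyl member, 0.3 kcal/mol, is higher than that for the methoxycarbonyloxy member, -4.6 kcal/mol.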